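Look at what hangs on the two nitrogens in this drawing: `c1cc([NH2:7])[nH:6]c1>>c1c[c-]([NH3+:7])[n:6]c1`. In this step, as in every member of its class, a hydrogen-nitrogen bond forms and a hydrogen-nitrogen bond breaks; the members are steps that start from one molecule, all from two public data sets and recomputed here. The sorting looks at the changing bonds and at which of them share an atom, at nothing beyond in the molecule; the members hold up to 10 non-hydrogen atoms.

The starting material is an aminopyrrole, a ring of four carbons and one nitrogen, with no formal charge on any atom. The ring nitrogen N6 carries the hydrogen H6 and is bonded to two ring carbons. One of these carbons bears a hydrogen of its own; the other bears the amino group, whose nitrogen is N7. N7 carries two hydrogens and its bond to that ring carbon. A single carbon links N6 and N7, and that carbon is the one neighbour the two nitrogens share. In the step, H6 changes partners: N6-H6 breaks and N7-H6 forms. What is new in the product is this: N7 bears three hydrogens and a formal positive charge, as an ammonium group, and the ring carbon holding that group is drawn with a formal negative charge. N6 bears no hydrogen and no formal charge, with its two ring carbons as its neighbours. The two formal charges stand on directly bonded atoms, and the product carries no net charge.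

Both barriers count from the minimum at the reactant end of the path, at B3LYP-D3(BJ)/def2-SVP in the gas phase, with geometries and harmonic frequencies of that level; in this class one molecule passes through the saddle point. A barrier with zero-point energy is the electronic barrier plus the change in the energy that vibrations retain at absolute zero. With zero-point energy the barrier of this step reads 48.4 kcal/mol, in electronic energy 51.2 kcal/mol: they differ by the correction, -2.8 kcal/mol. 60 steps counted for the class: a median correction of -3.4 kcal/mol, four in five between -4.0 kcal/mol and -2.8 kcal/mol; this step's correction lies at the upper end of that range. On a further step of the class take 3.4 kcal/mol off the electronic barrier and keep a margin of 0.6 kcal/mol: that held in at least four of five counted steps. 51.2 kcal/mol less 3.4 kcal/mol leaves 47.8 kcal/mol; computed: 48.4 kcal/mol; the gap, 0.6 kcal/mol, lies inside the margin.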